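I begin with what the forecaster could see. It had the two structures, the list of bonds that change, the level and the medium. It had no number from the calculation.

Let me read the structures myself. The reaction is `C/[C:2](=[N:7]\O)[CH:4](C)[CH3:3]>>C/[C:2]([N:7](O)[CH3:3])=[CH:4]\C`. The reactant `C/[C:2](=[N:7]\O)[CH:4](C)[CH3:3]` carries a hydroxyl group on N7. C4 carries the methyl carbon C3. In the product `C/[CH:4]=[C:2](\C)[N:7]([CH3:3])O` that methyl carbon is bonded to N7. Four bonds change. C3-N7 forms. C4-C3 breaks. C4-C2 rises to a double bond. C2-N7 drops to a single bond. The reacting atoms C2, C4, C3 and N7 form a ring of four atoms at the transition state. That much is on the page.

Now the forecast. The forecaster reasoned that a migrating methyl carbon would have to bridge two atoms held apart by the pivot carbon. It expected only weak partial bonds to both partners. The forecaster thought that a methyl group could not manage this comfortably, so it expected the barrier to stand above that of ordinary pericyclic steps. The forecaster judged that the hydroxyl group would give no real help. The forecaster argued that the exchange of bond types between the two sides would be close to even in energy, so it expected a central transition state. It expected both the forming and the breaking bond to be stretched there, and it reasoned that the breaking one would be a little longer since a bond between two carbons is longer to begin with.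

Next I ask for the geometry. The calculation gives C3-N7 at 2.15 Å and C4-C3 at 2.47 Å at the transition state.

How far has each bond changed there? One convention is needed: bond orders are Wiberg bond orders in the IAO basis and charges are IAO charges, at B3LYP-D3(BJ)/def2-SVP on the data set's geometries. The calculation gives a C3-N7 bond order of 0.46 at the transition state and a C4-C3 bond order of 0.40. The two bonds of the frame show a C4-C2 bond order of 1.37 and a C2-N7 bond order of 1.49. On the share of each change: C3-N7 has made 45% of its change in bond order, and C4-C3 has made 61% of its change in bond order. I set the two side by side: at the transition state, C4-C3 is further along than C3-N7. On the average: the two forming and breaking bonds have made 53% of their change in bond order on average at the transition state. The calculation also gives a synchronicity of 0.85 at the transition state.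

Now the energies. A convention comes with them: unless something else is named, an energy here is an electronic energy at B3LYP-D3/TZVP in the gas phase, and a barrier is counted from the reactant as the data set optimised it on its own. The RGD1 data set reports no path followed from this saddle point at a DFT level; it assigned the saddle point to this reaction with a trained classifier; the energies, at B3LYP-D3/TZVP, are the set's own, and the bond orders and charges are ours, at B3LYP-D3(BJ)/def2-SVP on the set's geometries. For the forward direction the calculation gives a 90.1 kcal/mol barrier in electronic energy at B3LYP-D3/TZVP in the gas phase (above the reactant as the data set optimised it on its own). Between the two sides it gives a 19.7 kcal/mol reaction energy in electronic energy at B3LYP-D3/TZVP in the gas phase (between the molecules of the two sides, each as the data set optimised it on its own). At this level the calculation puts the reaction further uphill than the near-even balance that was forecast. For the way back it gives a reverse barrier of 70.4 kcal/mol in electronic energy at B3LYP-D3/TZVP in the gas phase (above the product as the data set optimised it on its own).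

I go through the verdicts one by one. On the position of the transition state: the blind forecast that the transition state would be central holds: this is a central transition state. On the forming bond: the blind forecast of 2.02 Å for C3-N7 at the transition state was 0.13 Å too short, which counts as a hit. On the breaking bond: the forecast of 2.12 Å for C4-C3 was 0.35 Å too short. On the barrier: the blind forecast of 75.0 kcal/mol for the barrier in electronic energy at B3LYP-D3/TZVP in the gas phase (above the reactant as the data set optimised it on its own) was 15.1 kcal/mol too low.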